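Which bonds does it take to get from the two molecules on the left of `[CH:3]#[N+:5][S-:7].COC(=O)[C:6]#[C:8]C(C)(C)C>>COC(=O)[c:6]1[cH:3][n:5][s:7][c:8]1C(C)(C)C` to the ring on the right?

Two bonds have to be made, C3-C6 and S7-C8, and the drawing marks none as broken. The step drawn here, read from left to right, is a 1,3-dipolar cycloaddition of a nitrile sulfide to an alkyne.

Take the left side, molecule by molecule. Here `[CH:3]#[N+:5][S-:7]` is a chain of three heavy atoms: C3 carries one hydrogen and a triple bond to N5, N5 bears a positive formal charge, and S7 at the other end bears a negative formal charge. The alkyne `COC(=O)[C:6]#[C:8]C(C)(C)C` has its triple bond between C6 and C8. C6 carries a methyl ester group, and C8 carries a tert-butyl group, so neither end of that triple bond bears a hydrogen.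

On the right stands one neutral molecule, a five-membered ring that runs C3, N5, S7, C8, C6 and closes back on C3. C3-N5 and C6-C8, drawn triple on the left, are ring bonds on the right. The ester group on C6 and the tert-butyl group on C8 stand on neighbouring ring atoms, and the sulfur atom lies between N5 and C8.

Both levels are run on one set of geometries, from B3LYP-D3(BJ)/def2-SVP; all energies are electronic energies in the gas phase; reaction energies are differences between the separate, relaxed molecules of the two sides. This step's reaction energy is -88.0 kcal/mol at B3LYP-D3(BJ)/def2-SVP and -92.2 kcal/mol at ωB97M-V/def2-TZVP: the reaction energy shifts by -4.2 kcal/mol. For this class (396 counted steps), the shift has a median of -6.5 kcal/mol, eight of ten from -8.3 kcal/mol to -4.7 kcal/mol; this step, one of those counted, lies over that span. As to a further step of the class, the reaction energy at ωB97M-V/def2-TZVP is estimated as the one at B3LYP-D3(BJ)/def2-SVP less 6.5 kcal/mol; the margin is 1.8 kcal/mol, as far as that span reaches from the median; that margin is on the change of level alone. This step by the rule: -88.0 kcal/mol less 6.5 kcal/mol comes to -94.5 kcal/mol; at ωB97M-V/def2-TZVP the calculation gives -92.2 kcal/mol, 2.3 kcal/mol away, outside the margin.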